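`COC1C[N:7](C)[CH2:1]1`

Look with me at a ring of three atoms: C1, H1 and N7. That is the ring in which the bonds change, and you find it inside the reactant `COC1C[N:7](C)[CH2:1]1`. The molecule is a four-membered ring with one nitrogen. N7 bears a methyl group, C1 is a ring carbon bonded directly to N7, and H1 is a hydrogen on C1. A methoxy group sits on the ring carbon next to C1.

What does the step do? Read the product, `CO[C@@H]1C[NH+:7](C)[CH-:1]1`. H1 now stands on the nitrogen. N7 carries a formal positive charge, and C1 is left with a formal negative charge. So there are two events to keep an eye on: C1-H1 breaks, and N7-H1 forms. The hydrogen moves from one atom to its direct neighbour, and the bond between carbon and nitrogen stays drawn as it was.

That leaves you with questions, and I want you to hold them open. How high is the top of the path? Where on the path does the transition state lie? In how many stages do the bonds change?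

You need two conventions before any number. For bonding, the charges are IAO charges and the bond orders are of Wiberg's kind, in the IAO basis. For energy, energies are given in electronic energy at B3LYP-D3(BJ)/def2-SVP in the gas phase, unless something else is named, and a barrier is counted from the minimum at the reactant end of the path.

Now walk the path from the reactant end, and watch H1 between its two partners. The calculation gives a point near the start of the stretch: at 9% of the stretch of the path in which the bonds change the electronic energy at B3LYP-D3(BJ)/def2-SVP in the gas phase is 50.7 kcal/mol above the minimum at the reactant end of the path, with N7-H1 at 1.53 Å (bond order 0.07), C1-H1 at 1.12 Å (0.85).

Where does each bond pass the middle of its own change? According to the calculation, C1-H1 reaches half of its change at 47% of the stretch of the path in which the bonds change, and N7-H1 reaches half of its change at 50% of that stretch.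

And the shape of the whole process? The calculation finds that along the path the bonds change in one stage.

Next, where is the top? In the calculation, the transition state lies at 58% of the stretch of the path in which the bonds change. Does that count as an early or a late position? Judged by how far the bond changes have come, the transition state is late.

How high is it? The calculation gives a 76.3 kcal/mol barrier in electronic energy above the minimum at the reactant end of the path at B3LYP-D3(BJ)/def2-SVP in the gas phase. On the same geometries, the second method gives a 75.1 kcal/mol barrier in electronic energy above the minimum at the reactant end of the path at ωB97M-V/def2-TZVP//B3LYP-D3(BJ)/def2-SVP in the gas phase.

One stop remains, on the product side of the top. Look once more at H1 and its distance to each partner, and at the energy there. The calculation finds that at 72% of the stretch of the path in which the bonds change the electronic energy at B3LYP-D3(BJ)/def2-SVP in the gas phase is 74.4 kcal/mol above the minimum at the reactant end of the path, with N7-H1 at 1.07 Å (bond order 0.68), C1-H1 at 1.55 Å (0.19).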